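Exam question: how high is the barrier of the step `C=C[C:9]#[N+:8][O-:5].CC(=O)[C:6]#[CH:4]>>C=C[c:9]1[n:8][o:5][cH:4][c:6]1C(C)=O`, and what does that number become when the energies of its saddle point and of the minima on both sides are taken at other levels of theory?

Two bonds have to be made, C9-C6 and O5-C4, and no bond is drawn as cut outright. C9 carries the vinyl group and is triply bonded to N8, which bears the formal positive charge, while O5 bears the formal negative charge. C6 carries the acetyl group, C4 carries one hydrogen, and these two carbons share a triple bond. In the drawn product, C9, N8, O5, C4 and C6 stand in a five-membered ring and the formal charges are gone. C9-N8 and C6-C4, both triple in the reactants, are ring bonds there, and N8-O5 is the ring's link between nitrogen and oxygen.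

The step drawn here, read from left to right, is a 1,3-dipolar cycloaddition of a nitrile oxide to an alkyne.

At the saddle point the reacting atoms form a ring of five atoms. This structure and the minima on both sides were optimised at B3LYP-D3(BJ)/def2-SVP, and every other level below is a single point on those structures. Three questions are open. How high does the saddle point stand? What energy separates the two sides? How far does the barrier differ at each other level?

For the energies, unless the sentence names something else, read every energy as electronic energy at B3LYP-D3(BJ)/def2-SVP in the gas phase and every barrier as measured from the separated molecules. The optimised saddle point comes with a 7.3 kcal/mol barrier in electronic energy above the separated molecules at B3LYP-D3(BJ)/def2-SVP in the gas phase. Between the two sides, the calculation finds a -84.4 kcal/mol reaction energy in electronic energy between the separate, relaxed molecules of the two sides at B3LYP-D3(BJ)/def2-SVP in the gas phase.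

The next single point changes the basis set alone, and its result for the saddle point is a 10.3 kcal/mol barrier in electronic energy above the separated molecules at B3LYP-D3(BJ)/def2-TZVP//B3LYP-D3(BJ)/def2-SVP in the gas phase. For the two sides it yields a -77.6 kcal/mol reaction energy in electronic energy between the separate, relaxed molecules of the two sides at B3LYP-D3(BJ)/def2-TZVP//B3LYP-D3(BJ)/def2-SVP in the gas phase. Set against B3LYP-D3(BJ)/def2-SVP, B3LYP-D3(BJ)/def2-TZVP//B3LYP-D3(BJ)/def2-SVP raises the barrier, counted from the separated molecules, by 3.0 kcal/mol; both barriers are in electronic energy in the gas phase.

What of a change of functional on the original basis set? Here the saddle point stands at a 7.3 kcal/mol barrier in electronic energy above the separated molecules at PBE0-D3(BJ)/def2-SVP//B3LYP-D3(BJ)/def2-SVP in the gas phase. The two sides are separated by a -92.1 kcal/mol reaction energy in electronic energy between the separate, relaxed molecules of the two sides at PBE0-D3(BJ)/def2-SVP//B3LYP-D3(BJ)/def2-SVP in the gas phase. Set against B3LYP-D3(BJ)/def2-SVP, PBE0-D3(BJ)/def2-SVP//B3LYP-D3(BJ)/def2-SVP moves the barrier, counted from the separated molecules, by 0.0 kcal/mol: the two values count as about the same; both barriers are in electronic energy in the gas phase.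

That functional is then paired with the second basis set, and the computed value is a 9.8 kcal/mol barrier in electronic energy above the separated molecules at PBE0-D3(BJ)/def2-TZVP//B3LYP-D3(BJ)/def2-SVP in the gas phase. The two sides now come out with a -87.1 kcal/mol reaction energy in electronic energy between the separate, relaxed molecules of the two sides at PBE0-D3(BJ)/def2-TZVP//B3LYP-D3(BJ)/def2-SVP in the gas phase. Set against B3LYP-D3(BJ)/def2-SVP, PBE0-D3(BJ)/def2-TZVP//B3LYP-D3(BJ)/def2-SVP raises the barrier, counted from the separated molecules, by 2.5 kcal/mol; both barriers are in electronic energy in the gas phase.

The remaining level has a functional and a basis set of its own, and it places the saddle point at a 12.7 kcal/mol barrier in electronic energy above the separated molecules at ωB97X-D/6-311+G(d,p)//B3LYP-D3(BJ)/def2-SVP in the gas phase. Its figure for the two sides is a -84.3 kcal/mol reaction energy in electronic energy between the separate, relaxed molecules of the two sides at ωB97X-D/6-311+G(d,p)//B3LYP-D3(BJ)/def2-SVP in the gas phase. Set against B3LYP-D3(BJ)/def2-SVP, ωB97X-D/6-311+G(d,p)//B3LYP-D3(BJ)/def2-SVP raises the barrier, counted from the separated molecules, by 5.4 kcal/mol; both barriers are in electronic energy in the gas phase.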